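The aryl group of `CCOc1cccc([C:6]#[N+:2][S-:1])c1` sits directly on C6: a benzene ring joined to C6 through one ring carbon, with an ethoxy group on the ring carbon meta to that attachment. C6 is triply bonded to N2, and N2 is singly bonded to S1, the terminal atom of this chain of three. N2 carries a formal positive charge and S1 a formal negative charge, and S1 bears no substituent. The alkyne `Cl[C:5]#[CH:7]` has two different ends: C5 carries a chlorine atom and C7 a hydrogen atom. The reaction as drawn is `CCOc1cccc([C:6]#[N+:2][S-:1])c1.Cl[C:5]#[CH:7]>>CCOc1cccc(-[c:6]2[n:2][s:1][cH:7][c:5]2Cl)c1`. The step drawn here, read from left to right, is a 1,3-dipolar cycloaddition of a nitrile sulfide to an alkyne.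

The two ends of the chain C6, N2, S1 bond to the two ends of the alkyne. C6 bonds to the chlorine-bearing C5, and S1 bonds to the hydrogen-bearing C7. Two new bonds form in this way: C6-C5 and S1-C7. With alternating bonds drawn in the product, the triple bond C6-N2 drops to a double bond, and the triple bond C5-C7 drops to a double bond. The bond joining nitrogen and sulfur stays in place, and the ethoxy-substituted benzene ring is the same on both sides of the arrow. New in `CCOc1cccc(-[c:6]2[n:2][s:1][cH:7][c:5]2Cl)c1` is a five-membered ring of C6, N2, S1, C7 and C5, which carries the aryl group on C6, chlorine on C5 and hydrogen on C7, and the formal charges on N2 and S1 are gone.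

Both barriers are electronic energies in the gas phase, counted from the separated molecules, on geometries from B3LYP-D3(BJ)/def2-SVP. This step's barrier is 15.1 kcal/mol at M06-2X/def2-TZVP and 12.8 kcal/mol at ωB97M-V/def2-TZVP: it moves by -2.3 kcal/mol. Of its class 298 steps are computed alike: for them that move has a median of -1.8 kcal/mol, and eight of ten lie between -2.5 kcal/mol and -1.2 kcal/mol: this step lies inside that span. In eight of ten or more of these steps the class's median, added to the barrier at M06-2X/def2-TZVP, gave the barrier at ωB97M-V/def2-TZVP to within 0.7 kcal/mol: on a next step of the class computed alike allow for that much. Tried on this step: 13.3 kcal/mol expected, 12.8 kcal/mol found at ωB97M-V/def2-TZVP: off by 0.5 kcal/mol, inside the allowance.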